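What happens at the reacting atoms of this molecule, and how high is the barrier of its step?

Start with the groups on and next to the reacting atoms, in the reaction as drawn: `C[CH2:6][S:5][S@:8](c1cccc(C(F)(F)F)c1)=[O:4]>>C[CH:6]=[S:5].FC(F)(F)c1cccc([S:8][OH:4])c1`.

The step drawn here, read from left to right, is a syn elimination of a thiosulfinate over five centres, giving a thiocarbonyl compound and a sulfenic acid.

The reactant `C[CH2:6][S:5][S@@:8](=[O:4])c1cccc(C(F)(F)F)c1` has an open chain with two sulfur atoms joined to each other. C6 carries a methyl group and two hydrogens, one of which is H6, and its fourth bond goes to S5. S5 has two neighbours only, C6 and S8. S8 is a stereocentre as drawn: it carries S5, O4 by a drawn double bond, and an aryl ring. That ring is a benzene ring with a trifluoromethyl group meta to S8. Read along the drawn bonds, H6, C6, S5, S8 and O4 make a chain of five atoms, with H6 at one end and O4 at the other.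

H6-C6 breaks and H6-O4 forms. S5-S8 breaks, which gives two molecules. C6-S5 rises to a double bond. The product `C[CH:6]=[S:5]` holds that new carbon-sulfur double bond, with C6 bearing the methyl group and one hydrogen. The product `[OH:4][S:8]c1cccc(C(F)(F)F)c1` holds the new oxygen-hydrogen bond: S8 bears the aryl ring and, by a bond drawn single, O4, and O4 bears the former H6.

Measured from the reactant at its lowest located minimum, the two barriers share one level, B3LYP-D3(BJ)/def2-SVP in the gas phase, which also gave geometries and harmonic frequencies; in this class one molecule passes through the saddle point. Zero-point energy is what a molecule's vibrations keep at absolute zero; a barrier takes in its change from starting point to saddle point. This step's barrier goes from 16.9 kcal/mol in electronic energy to 13.0 kcal/mol with zero-point energy: by -3.9 kcal/mol. -3.5 kcal/mol is the median correction over 96 of the class's steps, and -3.9 kcal/mol to -3.3 kcal/mol holds four in five of them; the step told here lies at the lower end of that range. With only the electronic barrier of a further step in hand: take off 3.5 kcal/mol, keep 0.4 kcal/mol as margin; at least four of five counted steps lay inside. Checked on this step itself: 13.4 kcal/mol from the rule, 13.0 kcal/mol from the calculation, a distance of 0.4 kcal/mol, inside the margin. A basis as small as def2-SVP describes oxidised sulfur poorly. On the same geometries the more reliable ωB97M-V/def2-TZVP gives this step an electronic barrier of 29.5 kcal/mol.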